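`C/[CH:8]=[C:5](/C)[C@@H:2](C)[CH:3]=O`

A: The bonds change within a ring of four reacting atoms at the saddle point: C2, C3, C8 and C5. The step is `C/[CH:8]=[C:5](/C)[C@@H:2](C)[CH:3]=O>>C[C@@H:8]([CH:3]=O)/[C:5](C)=[CH:2]/C`.

B: Read it to me from the structures.

A: In `C/[CH:8]=[C:5](/C)[C@@H:2](C)[CH:3]=O` the aldehyde carbon C3 hangs on C2, the carbon that also bears a methyl group. C2 is joined to C5, and C5 is joined by the double bond to C8. In `C[C@@H:8]([CH:3]=O)/[C:5](C)=[CH:2]/C` the aldehyde carbon sits on C8.

B: So the formyl group walks across the three-carbon unit.

A: Yes. C2-C3 breaks and C3-C8 forms. C2-C5 rises to a double bond. C5-C8 drops to a single bond.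

B: Reactant and product have the same atoms joined in the same pattern, then, with the double bond drawn in the other geometry. Two things are open. How high is the barrier for moving a carbon group through such a ring? And how does that number differ among the levels applied to it?

A: The convention comes before any number: energies are given in electronic energy at B3LYP-D3(BJ)/def2-SVP in the gas phase, unless something else is named, and a barrier is counted from the minimum at the reactant end of the path. The saddle point and the minima on both sides were optimised at B3LYP-D3(BJ)/def2-SVP; every other level is a single point on those geometries.

B: Start with the geometry's own level.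

A: For the formyl shift the calculation finds a 56.2 kcal/mol barrier in electronic energy above the minimum at the reactant end of the path at B3LYP-D3(BJ)/def2-SVP in the gas phase. Between the two ends it has a reaction energy in electronic energy between the minima at the two ends of the path at B3LYP-D3(BJ)/def2-SVP in the gas phase that comes to -1.4 kcal/mol.

B: Now the same name without the dispersion term, same basis set.

A: That single point yields a 56.7 kcal/mol barrier in electronic energy above the minimum at the reactant end of the path at B3LYP/def2-SVP//B3LYP-D3(BJ)/def2-SVP in the gas phase. Set against the starting level, in electronic energy in the gas phase, the change from B3LYP-D3(BJ)/def2-SVP to B3LYP/def2-SVP//B3LYP-D3(BJ)/def2-SVP moves the barrier, counted from the minimum at the reactant end of the path, by 0.5 kcal/mol, which counts as about the same. The two minima are separated there by a reaction energy in electronic energy between the minima at the two ends of the path at B3LYP/def2-SVP//B3LYP-D3(BJ)/def2-SVP in the gas phase that comes to -1.8 kcal/mol.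

B: Two levels with the other basis set remain. What do they give?

A: The formyl shift comes out with a 57.4 kcal/mol barrier in electronic energy above the minimum at the reactant end of the path at M06-2X/def2-TZVP//B3LYP-D3(BJ)/def2-SVP in the gas phase. As for the shift, in electronic energy in the gas phase, the change from B3LYP-D3(BJ)/def2-SVP to M06-2X/def2-TZVP//B3LYP-D3(BJ)/def2-SVP raises the barrier, counted from the minimum at the reactant end of the path, by 1.2 kcal/mol. For the ends of the path there is a reaction energy in electronic energy between the minima at the two ends of the path at M06-2X/def2-TZVP//B3LYP-D3(BJ)/def2-SVP in the gas phase that comes to -1.0 kcal/mol.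

B: And the remaining one?

A: Here the computed value is a 58.9 kcal/mol barrier in electronic energy above the minimum at the reactant end of the path at ωB97M-V/def2-TZVP//B3LYP-D3(BJ)/def2-SVP in the gas phase. The ends of the path are linked by a reaction energy in electronic energy between the minima at the two ends of the path at ωB97M-V/def2-TZVP//B3LYP-D3(BJ)/def2-SVP in the gas phase that comes to -1.2 kcal/mol.

B: What is its shift against the level of the geometry?

A: For this saddle point, in electronic energy in the gas phase, the change from B3LYP-D3(BJ)/def2-SVP to ωB97M-V/def2-TZVP//B3LYP-D3(BJ)/def2-SVP raises the barrier, counted from the minimum at the reactant end of the path, by 2.7 kcal/mol.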